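Which bonds between the labelled atoms have to be made, and which broken, in `C[C:7](=[CH2:8])[C:4](c1c(F)c(F)c(F)c(F)c1F)=[N+:1]=[N-:3]>>C[C:7]1=[C:4](c2c(F)c(F)c(F)c(F)c2F)[N:1]=[N:3][CH2:8]1`?

The step drawn here, read from left to right, is a 1,5-electrocyclisation of a vinyldiazo compound to a 3H-pyrazole.

The bond to be made is C8-N3, and the drawing has no bond that breaks. Start on the left. The reactant is a neutral molecule whose reacting atoms form an open chain, running from C8 through C7, C4 and N1 to N3. C8 is a methylene end with two hydrogens, joined to C7 by a double bond. C7 also bears a methyl group and is joined to C4 by a single bond. C4 carries a pentafluorophenyl ring, a benzene ring with a fluorine atom on each of its five free positions, and a double bond to N1. N1 bears the formal positive charge of the diazo group, and N3, the terminal atom of that group, bears the formal negative charge.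

The new C8-N3 bond joins the two ends of this chain. Now look at the right side. The product is a five-membered ring of three carbons and two nitrogens, and it has no formal charges. In it, C8-C7 drops to a single bond and C7-C4 rises to a double bond. N1 and N3 are joined by a double bond, and N1 has a single bond to C4. C8 is the one ring atom with no double bond. The methyl group stands on C7 and the pentafluorophenyl ring on C4, at the two ends of the C7-C4 double bond.

A reaction energy is the difference between the reactant and the product, each at its lowest located minimum; the comparison is of electronic energies in the gas phase; one set of geometries, optimised at B3LYP-D3(BJ)/def2-SVP, serves both levels.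

This step's reaction energy is -10.1 kcal/mol at B3LYP-D3(BJ)/def2-SVP and -16.5 kcal/mol at ωB97M-V/def2-TZVP; that is a shift of -6.4 kcal/mol.

Among the 97 steps counted for this class, shifts run from -7.8 kcal/mol to -5.7 kcal/mol in eight cases of ten, with a median of -6.7 kcal/mol; among those counted, this step lies inside that span.

Given a further step of the class, take 6.7 kcal/mol off the value at B3LYP-D3(BJ)/def2-SVP, and the result estimates that step's reaction energy at ωB97M-V/def2-TZVP; 1.1 kcal/mol is the margin (how far that span reaches from its median); such a margin covers the move from one level to the other and says nothing of the error left at the second.

Worked on this step, -10.1 kcal/mol less 6.7 kcal/mol makes -16.8 kcal/mol; the calculation at ωB97M-V/def2-TZVP has -16.5 kcal/mol; the two values lie 0.3 kcal/mol apart, inside the margin.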